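Which bonds have to be made and broken in `COCc1ccccc1-[n:9]1[n:5][n:6][c:4](C)[n:3]1>>COCc1ccccc1[N-:9][N+:3]#[C:4]C.[N:5]#[N:6]`, and what barrier does this step carry?

As drawn, from left to right, this step is a loss of dinitrogen from a 2,5-disubstituted tetrazole to a nitrile imine.

C4-N6 and N9-N5 have to break, and C4-N3 and N5-N6 have to be made up to triple bonds; no pair of atoms that stands apart in the reactant becomes newly joined. The reactant `COCc1ccccc1-[n:9]1[n:5][n:6][c:4](C)[n:3]1` is a tetrazole: a five-membered ring of four nitrogens and one carbon, running N9, N5, N6, C4, N3 and back to N9. No atom of it bears a formal charge as drawn. N9 carries an aryl group, a benzene ring joined to N9 through one of its carbons. The neighbouring carbon of that benzene ring bears a methoxymethyl group, which therefore stands ortho to N9. C4, flanked by N6 and N3, carries a methyl group. N3, N5 and N6 bear no substituent. The two bonds that break end on the neighbouring atoms N5 and N6, so this pair leaves the ring as one molecule, dinitrogen `N#N`, with a triple bond between its two atoms and no other partner. The organic product `COCc1ccccc1[N-:9][N+:3]#[C:4]C` is an open chain of three atoms, with the methyl group on C4, a triple bond from C4 to N3, a formal positive charge on N3, and a formal negative charge on N9, which keeps its aryl group and its single link to N3. The methoxymethyl group and the benzene ring stand in the product as they stood in the reactant.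

Geometries from B3LYP-D3(BJ)/def2-SVP; on them electronic energies in the gas phase, barriers from the reactant at its lowest located minimum.

From B3LYP/def2-SVP to B3LYP-D3(BJ)/def2-SVP this step's barrier goes from 37.0 kcal/mol to 37.1 kcal/mol: by +0.1 kcal/mol.

In its class, 125 steps computed alike, the same change comes to 0.0 kcal/mol in the median and to between -0.5 kcal/mol and +0.2 kcal/mol in eight of ten: this step lies inside that span.

A small median move, 0.0 kcal/mol: on a next step of this class computed alike allow for 0.5 kcal/mol around the barrier at B3LYP/def2-SVP with the median added: so near the sum came to the barrier at B3LYP-D3(BJ)/def2-SVP in eight of ten or more of these steps.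

Tried on this step: 37.0 kcal/mol expected, 37.1 kcal/mol found at B3LYP-D3(BJ)/def2-SVP: off by 0.1 kcal/mol, inside the allowance.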